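The forecaster could see the structures and the bonds that change, and it knew the level, the medium and the questions asked. It could see no number of the calculation: no energy, no length, no bond order. Whatever it said had to come from the drawing alone, and the drawing is this: `Cl/[CH:4]=[CH:9]/[CH:1]=[CH2:6].CO/[CH:8]=[CH:5]/C#N>>CO[C@H:8]1[C@@H:4](Cl)[CH:9]=[CH:1][CH2:6][C@@H:5]1C#N`.

One molecule on the left is an open chain of four carbons, C4, C9, C1 and C6, with a chlorine on C4 and double bonds at C9-C4 and C6-C1. The other has two carbons joined by a double bond, C5-C8, with a methoxy group on C8 and a cyano group on C5. Partner A is `[CH2:6]=[CH:1]/[CH:9]=[CH:4]/Cl`, which bears C1, C4, C6 and C9, and partner B is `CO/[CH:8]=[CH:5]/C#N`, which bears C5 and C8. As drawn, from left to right, this step is a Diels-Alder reaction.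

What does the drawing settle? Two bonds form, C6-C5 and C4-C8, and a six-membered ring closes in the product. C1-C9 rises to a double bond, while C9-C4, C6-C1 and C5-C8 each drop to a single bond. Three things remain to be known: how high the barrier stands, how long each forming bond is at the saddle point, and where on the path that saddle point sits.

The forecaster reasoned that partner B carries a donor and an acceptor on opposite ends, and that this would temper its electrophilicity. It thought the chlorine on partner A only a weak donor. It argued that joining the chlorine-bearing end to the methoxy-bearing carbon would go against the pairing the orbitals favour. The forecaster expected a barrier above that of a simple alkene bearing an acceptor alone.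

The forecaster reasoned that C8 would be the natural site of nucleophilic attack on such a push-pull alkene. It expected C4-C8 to be the shorter of the two forming bonds, with C6-C5 the longer. The forecaster assumed that both would remain well above single-bond length at the saddle point, and it judged that saddle point central.

Each of these claims can now be put to the test. Unless something else is named, an energy here is an enthalpy at ωB97M-V/def2-TZVP on geometries from B3LYP-D3(BJ)/def2-SVP in the gas phase and a barrier is counted from the separated molecules. How high is the climb? The calculation gives a barrier of 23.3 kcal/mol at ωB97M-V/def2-TZVP//B3LYP-D3(BJ)/def2-SVP in the gas phase, in enthalpy, above the separated molecules. The blind forecast of 23.5 kcal/mol for the barrier in enthalpy above the separated molecules at ωB97M-V/def2-TZVP//B3LYP-D3(BJ)/def2-SVP in the gas phase lies 0.2 kcal/mol over the calculated value and counts as a hit. The other energy to ask for is the one between the two ends of the step, and here it is a -37.2 kcal/mol reaction energy at ωB97M-V/def2-TZVP//B3LYP-D3(BJ)/def2-SVP in the gas phase, in enthalpy, between the separate, relaxed molecules of the two sides.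

What do the frontier orbitals of the two partners offer? The gap from the HOMO of partner A to the LUMO of partner B at B3LYP-D3(BJ)/def2-SVP, 5.4 eV, and the gap from the HOMO of partner B to the LUMO of partner A at B3LYP-D3(BJ)/def2-SVP, 5.6 eV, are about the same.

Next comes the geometry of the saddle point, which here is the exo one, with the cyano group as the reference. What has to be known for each forming bond is its length, one bond at a time. The optimised structure has C6-C5 measuring 2.20 Å at the transition state. The forecast of 2.42 Å for C6-C5 is 0.22 Å longer than the calculated value. And the other bond? The same structure has C4-C8 measuring 2.24 Å. The forecast of 2.18 Å for C4-C8 is 0.06 Å shorter than the calculated value and counts as a hit. For scale, the product end of the path holds C6-C5 measuring 1.54 Å at the product end of the path and C4-C8 measuring 1.54 Å.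

Lengths leave open how much bonding has developed, and that needs its own measure. By bond order is meant the Wiberg bond order in the IAO basis, by charge the IAO charge, at B3LYP-D3(BJ)/def2-SVP. The forming bonds show a C6-C5 bond order of 0.39 at the transition state and a C4-C8 bond order of 0.35. The chain of partner A shows a C1-C9 bond order of 1.40, a C6-C1 bond order of 1.47 and a C9-C4 bond order of 1.44. Partner B contributes a C5-C8 bond order of 1.33.

How much of the full change does that amount to? C6-C5 stands at 40% of its change in bond order, and C4-C8 stands at 35% of its change in bond order. C6-C5 and C4-C8 are about equally far along at the transition state, and the calculation assigns a synchronicity of 0.94 at the transition state. The two forming bonds have made 38% of their change in bond order on average at the transition state.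

Has charge passed between the partners by this point? The saddle point carries a net charge of -0.01 e on partner A at the transition state and a net charge of 0.01 e on partner B at the transition state.

Is there any intermediate stop on the way? The path has a single stage.

Where on that path does the saddle point sit? The blind forecast that the transition state would be central does not hold: the saddle point is early.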